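Which bonds have to be made and broken in `Fc1ccccc1C[S@@H+:9][SiH2-:2]>>Fc1ccccc1C[S:9][SiH3:2]`? Si2-H9 has to form, and S9-H9 has to break. As drawn, from left to right, this step is a shift of a hydrogen from sulfur to silicon in the Lewis adduct of a silylene with a single thiol molecule, the second half of the insertion into the S-H bond, computed in the gas phase. What do you find in the reactant? Start at the sulfur, S9, which has three neighbours: H9, Si2 and a methylene carbon. That methylene carbon is attached to a benzene ring, and a fluorine stands on the ring position next to the point of attachment. S9 carries a formal positive charge. And Si2? It bears two hydrogens and S9, and it carries a formal negative charge. The two charged atoms are directly bonded to each other, and H9 starts out on the positive one. Where does H9 end up? On Si2, the direct neighbour of S9. In the product, `Fc1ccccc1C[S:9][SiH3:2]`, what is new is the Si2-H9 bond: Si2 now bears three hydrogens and S9, S9 bears only Si2 and the methylene carbon, and neither atom carries a formal charge. Geometries from B3LYP-D3(BJ)/def2-SVP; on them electronic energies in the gas phase, barriers from the reactant at its lowest located minimum. +1.0 kcal/mol: by so much this step's barrier moves from M06-2X/def2-TZVP, 20.1 kcal/mol, to ωB97M-V/def2-TZVP, 21.1 kcal/mol. In its class 141 steps are computed alike, median move +1.0 kcal/mol; eight of ten of those steps lie between +0.7 kcal/mol and +1.3 kcal/mol: this step lies inside that span. To estimate the barrier at ωB97M-V/def2-TZVP of a next step computed alike, take its barrier at M06-2X/def2-TZVP, add the median of the class and keep 0.3 kcal/mol as allowance; eight of ten or more of the counted steps lay inside. Left as they are, this step's two barriers are 1.0 kcal/mol apart; the sum comes to 21.1 kcal/mol with the median, 0.0 kcal/mol away: within the allowance. This step is one of the 141 steps counted.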